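A: Read the groups off the drawing, `C/[CH:6]=[CH:1]/[CH2:9][O:4]/[CH:3]=[CH:7]/N1CCCC1>>C[C@H:6]([CH:1]=[CH2:9])[C@@H:7](N1CCCC1)[CH:3]=[O:4]`: the nitrogen of a pyrrolidine ring sits on C7, a methyl group sits on C6, and O4 stands between C3 and C9.

B: Which double bonds does the reactant carry?

A: Two carbon-carbon double bonds, one between C3 and C7 and one between C1 and C6, both drawn trans. O4 is bonded to C3 on the one and, through the methylene carbon C9, reaches C1 on the other.

B: The atoms then run in a chain: C7, C3, O4, C9, C1, C6?

A: Yes, six atoms in a row, with C7 and C6 at its ends.

B: What has to change to reach the product, `C=C[C@@H](C)[C@H](C=O)N1CCCC1`?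

A: C7-C6 forms. O4-C9 breaks. C3-O4 rises to a double bond, which makes C3 the carbon of an aldehyde group. C9-C1 rises to a double bond, which leaves a vinyl group on C6 with C9 as its methylene end. C7-C3 drops to a single bond, and C1-C6 drops to a single bond.

B: Does the pyrrolidine ring take part?

A: No bond of the five-membered ring changes, and the methyl group keeps its bond to C6.

B: Where does the aldehyde group stand relative to the nitrogen?

A: On the same carbon: C7 bears the nitrogen, C3, C6 and a hydrogen. C6 bears the methyl group, the vinyl group, C7 and a hydrogen. Both are stereocentres as drawn.

B: What shape do the reacting atoms take on the way there?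

A: At the saddle point C7, C3, O4, C9, C1 and C6 form a ring of six atoms, in a boat.

B: How high is that saddle point?

A: Each number in a solvent rests on single points at the gas-phase geometries, in electronic energy at B3LYP-D3(BJ)/def2-SVP, and is set against the gas phase; the barrier is counted from the minimum at the reactant end of the path; up to 0.5 kcal/mol counts as about the same. The calculation gives this step a barrier of 21.4 kcal/mol in the gas phase.

B: In acetonitrile the conductor-like model lowers the barrier by 2.8 kcal/mol and SMD lowers it by 1.8 kcal/mol.

A: In toluene the conductor-like model lowers the barrier by 1.4 kcal/mol and SMD lowers it by 0.8 kcal/mol.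

B: Acetonitrile leaves the barrier 1.4 kcal/mol below where toluene leaves it, both in the conductor-like model.

A: Charges are IAO charges. The labelled atoms are the five carbons C1, C3, C6, C7 and C9 and the oxygen O4, and at them C7-C6 forms, O4-C9 breaks, C3-O4 rises to a double bond, C9-C1 rises to a double bond, C7-C3 drops to a single bond and C1-C6 drops to a single bond. Signs aside, the labelled atoms bear 0.24 e more charge at the transition state than at the reactant end of the path.

B: Of every 100 steps computed alike whose labelled atoms bear over 0.10 e more charge, signs aside, at the transition state, acetonitrile in the conductor-like model lowers the barrier in 64, leaves it about the same in 20 and raises it in 16: this step is one of the 64 with the lower barrier; in SMD acetonitrile lowers this step's barrier. This step's gas-phase barrier is better taken from ωB97M-V/def2-TZVP, which on the same geometries gives 30.8 kcal/mol.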